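`CC[S@H+:1][SiH2-:3]`

Good morning, everyone. Here are the two bonds you have to keep in mind today: Si3-H1 has to form and S1-H1 has to break, and the whole change is written `CC[S@H+:1][SiH2-:3]>>CC[S:1][SiH3:3]`. As drawn, from left to right, this step is a shift of a hydrogen from sulfur to silicon in the Lewis adduct of a silylene with a single thiol molecule, the second half of the insertion into the S-H bond, computed in the gas phase. Sketch both structures for yourself, with the labels, and keep them beside you.

Take the left side of that arrow and read it atom by atom with me. S1 is bonded to the ethyl group, to Si3 and to H1, and it bears a formal positive charge. Si3 is bonded to S1 and to two hydrogens of its own, and it bears a formal negative charge. Now read the right side the same way. S1 is bonded to the ethyl group and to Si3, and you see the former H1 on Si3, which now carries three hydrogens. Both formal charges have disappeared from the drawing, and the ethyl group looks the same on both sides.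

You can see all of this from the structures alone, with a pencil. For the rest you need the calculation, so let me fix the ground rules. Here the level is B3LYP-D3(BJ)/def2-SVP in the gas phase, energies are told in electronic energy and a barrier is measured from the minimum at the reactant end of the path, save where something else is named. Also, bond orders are Wiberg bond orders in the IAO basis.

The path runs in one stage. Keep your eyes on H1, between S1 and Si3. 26% into the stretch of the path in which the bonds change, the electronic energy at B3LYP-D3(BJ)/def2-SVP in the gas phase stands at 11.7 kcal/mol above the minimum at the reactant end of the path; Si3-H1 is 1.99 Å long (bond order 0.18), S1-H1 is 1.40 Å long (0.80).

Where does the transition state lie? The transition state comes at 59% of the stretch of the path in which the bonds change. How far have the forming and breaking bonds come there, by bond order? The two forming and breaking bonds have made 56% of their change in bond order at the transition state, on average: by that measure (under 40% early, over 60% late) it is central; where it lies on the way, in per cent of the stretch, is another measure. Now look at Si3-H1 and S1-H1 at that point of the path. 59% into the stretch of the path in which the bonds change, the electronic energy at B3LYP-D3(BJ)/def2-SVP in the gas phase stands at 14.6 kcal/mol above the minimum at the reactant end of the path; Si3-H1 is 1.66 Å long (bond order 0.53), S1-H1 is 1.62 Å long (0.45).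

Mark this: the path goes on beyond the point at 59% of that stretch: the energy there is still 58.1 kcal/mol above the minimum at the product end of the path. The calculation gives a -43.5 kcal/mol reaction energy between the minima at the two ends of the path, in electronic energy at B3LYP-D3(BJ)/def2-SVP in the gas phase.

How high is the barrier that H1 has to pass? The climb comes out as a barrier that comes to 14.6 kcal/mol above the minimum at the reactant end of the path, in electronic energy at B3LYP-D3(BJ)/def2-SVP in the gas phase. Beside it stands a barrier that comes to 18.3 kcal/mol above the minimum at the reactant end of the path, in electronic energy at ωB97M-V/def2-TZVP//B3LYP-D3(BJ)/def2-SVP in the gas phase.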